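`C[B:3](C)[CH2:6]/[CH:7]=[CH:1]\Cc1ccccc1`

B3-C1 has to be made and B3-C6 has to be broken in `C[B:3](C)[CH2:6]/[CH:7]=[CH:1]\Cc1ccccc1>>C[B:3](C)[C@H:1](Cc1ccccc1)[CH:7]=[CH2:6]`. The step drawn here, read from left to right, is a 1,3-borotropic shift of an allylboron compound.

What is the starting molecule? It is a neutral, open-chain borane with one boron atom, B3. This boron carries two methyl groups and the methylene carbon C6, and no formal charge is drawn on any atom. C6 bears two hydrogens and is joined by a single bond to C7. C7 bears one hydrogen and is joined by a double bond to C1. C1 bears one hydrogen and a benzyl group, and across that double bond the benzyl group and C6 are drawn cis.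

Which parts of the molecule stay as they are? The two methyl groups stay on B3 on both sides of the arrow. The benzyl group stays on C1, and its phenyl ring of six carbons is drawn unchanged. The hydrogens on C6, C7 and C1 also keep their places, so the changes are confined to B3 and the three-carbon chain C6, C7, C1.

What happens within that chain? B3 is attached at one end of it in the reactant and at the other end in the product. C6-C7 rises to a double bond, and C7-C1 drops to a single bond. C7 remains the middle atom of the chain and never bonds to boron as drawn.

What is new in the product? C1 now bears boron, hydrogen, the benzyl group and C7, and it is drawn as a stereocentre of one configuration. C6 has become a terminal methylene end of a vinyl group, and B3 again carries three carbon groups.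

On geometries from B3LYP-D3(BJ)/def2-SVP throughout: electronic energies in the gas phase, with barriers from the reactant at its lowest located minimum. This step's barrier is 14.9 kcal/mol at M06-2X/def2-TZVP and 16.5 kcal/mol at ωB97M-V/def2-TZVP: it moves by +1.6 kcal/mol. Among the 47 steps of its class computed alike the median move is +1.5 kcal/mol; between +1.2 kcal/mol and +1.7 kcal/mol lie eight of ten: this step lies inside that span. Add the class's median to a barrier at M06-2X/def2-TZVP: in eight of ten or more of these steps the sum lay within 0.3 kcal/mol of the barrier at ωB97M-V/def2-TZVP; on a next step of the class allow for as much. Held against this step: the sum, 16.4 kcal/mol, lies 0.1 kcal/mol from the barrier at ωB97M-V/def2-TZVP, 16.5 kcal/mol: inside the allowance.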